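How does the step `C1CO[B:7]([CH2:3][C:2]#[CH:1])O1.FC(F)(F)[CH:5]=[O:6]>>FC(F)(F)[C@H:5]([CH:1]=[C:2]=[CH2:3])[O:6][B:7]1OCCO1` run, bond by bond, from one end of its path to the other?

The left-hand partner holds a five-membered ring of one boron, two oxygen and two carbon atoms. B7 is the boron atom of that ring, so both ring oxygen atoms sit on it, and its third neighbour is the methylene carbon C3. C3 is joined to C2, and C2 is joined to the terminal carbon C1 by a triple bond. C1 carries a hydrogen. In the aldehyde, the carbonyl carbon C5 bears a hydrogen and the trifluoromethyl group, and O6 is the carbonyl oxygen. On the right of the arrow, C1 is bonded to C5 and O6 to B7, and C3 ends as a terminal methylene carbon. Two bonds form, C1-C5 and B7-O6, and one breaks, C3-B7. C2-C3 rises to a double bond, C1-C2 drops to a double bond, and O6-C5 drops to a single bond.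

The step drawn here, read from left to right, is a propargylboration of an aldehyde, in which the far end of the triple bond takes the carbonyl carbon over a ring of six.

Three matters stay open: where the transition state lies, how high it stands, and in what order the bonds change. By bond order is meant the Wiberg bond order in the IAO basis, by charge the IAO charge. Unless something else is named, an energy here is an electronic energy at B3LYP-D3(BJ)/def2-SVP in the gas phase and a barrier is counted from the complex of the two partners.

The atoms to look at are C1 with C5, B7 with O6, and C3 with B7: once 2% of the stretch of the path in which the bonds change lies behind, the electronic energy at B3LYP-D3(BJ)/def2-SVP in the gas phase has come to 3.6 kcal/mol above the complex of the two partners; C1-C5 measures 2.89 Å (bond order 0.03), B7-O6 measures 2.20 Å (0.15), C3-B7 measures 1.59 Å (0.91).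

Where does the transition state lie? 46% of the stretch of the path in which the bonds change lies before the transition state. How high does it stand? The calculation finds a 9.6 kcal/mol barrier above the complex of the two partners, in electronic energy at B3LYP-D3(BJ)/def2-SVP in the gas phase. Beside it stands an 11.8 kcal/mol barrier above the complex of the two partners, in electronic energy at ωB97M-V/def2-TZVP//B3LYP-D3(BJ)/def2-SVP in the gas phase.

How far have the three bonds changed there? At the transition state the three forming and breaking bonds stand, on average, at 32% of their change in bond order; under 40% counts as early and over 60% as late, so it is early; the per cent of the stretch measures something else, the place on the way. Which of the two new bonds has come further there? At the transition state, C1-C5 is less advanced than B7-O6. And the bond that breaks? At the transition state, C3-B7 is less advanced than B7-O6.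

Do the bonds change together or one after the other? Along the path B7-O6 changes before C3-B7. At what point is each bond half changed? B7-O6 is half changed at 43% of the stretch of the path in which the bonds change; C1-C5 is half changed at 62% of that stretch; C3-B7 is half changed at 66% of that stretch. The path runs in one stage.

Turn again to C1 with C5, B7 with O6, and C3 with B7: once 98% of the stretch of the path in which the bonds change lies behind, the electronic energy at B3LYP-D3(BJ)/def2-SVP in the gas phase has come to 26.1 kcal/mol below the complex of the two partners; C1-C5 measures 1.54 Å (bond order 0.94), B7-O6 measures 1.37 Å (1.06), C3-B7 measures 2.41 Å (0.10). From the point at 98% of that stretch the energy has 17.9 kcal/mol yet to fall to the minimum at the product end of the path. The calculation gives a reaction energy that comes to -44.0 kcal/mol between the minima at the two ends of the path, in electronic energy at B3LYP-D3(BJ)/def2-SVP in the gas phase.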